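`CC(C)/[CH:6]=[S+:9]/[O-:4].CCOC(=O)C[C:8]#[CH:5]`

The bonds to look at on this drawing are C6-C5, O4-C8, C6-S9 and C5-C8: `CC(C)/[CH:6]=[S+:9]/[O-:4].CCOC(=O)C[C:8]#[CH:5]>>CCOC(=O)C[C:8]1=[CH:5][C@@H:6](C(C)C)[S:9][O:4]1`. The left-hand molecule is a small sulfur compound with a carbon-sulfur double bond, C6-S9, and an oxygen, O4, on the sulfur. As drawn, S9 carries the positive charge and O4 the negative one. C6 bears one hydrogen and an isopropyl group. The other molecule is an ethyl ester whose chain ends in a triple bond, C5-C8. C5 is the end carbon and bears one hydrogen; C8 bears a methylene group, and that methylene leads to the ester carbonyl. Two bonds form as the molecules meet. C6-C5 joins the carbon of the sulfur compound to the end carbon of the alkyne, and O4-C8 joins the oxygen to the inner alkyne carbon. C6-S9 drops to a single bond, and C5-C8 is left as a double bond. The product has a new five-membered ring of C6, C5, C8, O4 and S9, with both charges gone. In that ring C6 is a stereocentre, and C8 carries O4 beside its double bond to C5.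
The numbers of 35 reactions of our own computing, each, as drawn, a 1,3-dipolar cycloaddition of a sulfine (a thiocarbonyl oxide) to an alkyne, stand together on a card (a summary in numbers, counted over reactions of one class) of this reaction's class; these reactions all pair a thiocarbonyl S-oxide with a terminal alkyne; the card takes, of each reaction, the path that bonds the substituted carbon of the alkyne to the oxygen end of the dipole. At ωB97M-V/def2-TZVP//B3LYP-D3(BJ)/def2-SVP in the gas phase, all energies are electronic; a barrier counts from the separated molecules. 20.0 kcal/mol is the card's median barrier, and 18.5 kcal/mol to 23.1 kcal/mol holds eight of ten of its barriers. Estimating each member by the median of all the others gives a mean absolute error of 1.4 kcal/mol, and 66% of the members come out within two kcal/mol. Estimated from the other members alone, this reaction's barrier is 20.0 kcal/mol. Computed for this reaction itself, the barrier is 18.9 kcal/mol. The range of eight in ten of the card's barriers has this one inside it. The estimate stands 1.1 kcal/mol too high, which is smaller than the 1.4 kcal/mol that the card errs by on the mean. At the saddle point, for C6-C5 the card's middle eight tenths run from 2.11 Å to 2.25 Å, the card's estimate is 2.15 Å, the calculated length 2.11 Å; for O4-C8 the card's middle eight tenths run from 2.08 Å to 2.35 Å, the card's estimate is 2.25 Å, the calculated length 2.31 Å.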